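Start with the drawing, and with what sits on the reacting atoms: `N#CCC[CH2:9][N+:2]#[C-:4]>>N#CCC[CH2:9][C:4]#[N:2]`. The step drawn here, read from left to right, is a rearrangement of an isocyanide to a nitrile.

What do you see on the left? C9 is a methylene carbon with two hydrogens, and it carries two substituents: a chain of two further methylene groups that ends in a cyano group, and the atom N2. N2 bears a formal positive charge and stands in a triple bond to the terminal carbon C4, which bears a formal negative charge. So the isocyano group hangs from C9 through its nitrogen. C4 has no other neighbour, and N2 has just C9 and C4 as partners. The molecule holds two nitrogen atoms, and you can tell them apart by the labels: the one in the cyano group at the other end of the chain has none, and that group stays as drawn on both sides of the arrow.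

Which bonds change? Two, and you can name them from the labels. C9-N2 breaks, and C9-C4 forms. What about the link between C4 and N2? It is a triple bond on both sides of the arrow, so neither list holds it.

And the right-hand side, `N#CCC[CH2:9][C:4]#[N:2]`? The new bond joins C9 to C4, so C4 now bears C9 and the triple bond to N2, N2 is the terminal atom, and neither carries a formal charge. Both ends of the chain are now cyano groups.

Geometries from B3LYP-D3(BJ)/def2-SVP; on them electronic energies in the gas phase, barriers from the reactant at its lowest located minimum. This step's barrier is 43.4 kcal/mol at B3LYP-D3(BJ)/def2-SVP and 40.2 kcal/mol at B3LYP-D3(BJ)/def2-TZVP: it moves by -3.2 kcal/mol. Its class, 192 steps computed alike, has a median of -2.8 kcal/mol for that change, with eight of ten from -3.4 kcal/mol to -2.5 kcal/mol: this step lies inside that span. What to allow for on a next step of this class computed alike: 0.6 kcal/mol around the barrier at B3LYP-D3(BJ)/def2-SVP with the class's median added, as in eight of ten or more of these steps. Held against this step: the sum, 40.6 kcal/mol, lies 0.4 kcal/mol from the barrier at B3LYP-D3(BJ)/def2-TZVP, 40.2 kcal/mol: inside the allowance.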